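`Cl[c:8]1o[cH:7][cH:5][cH:4]1.O=C/[CH:6]=[CH:9]/C(F)(F)F`

Notes to self on the chlorofuran cycloaddition. Bonds to make: C8-C6 forms and C7-C9 forms. Nothing as drawn has to break. Inside the five-membered ring of `Cl[c:8]1o[cH:7][cH:5][cH:4]1`, C8-C4 drops to a single bond and C5-C7 drops to a single bond, while C4-C5 rises to a double bond. In `O=C/[CH:6]=[CH:9]/C(F)(F)F`, C6-C9 drops to a single bond. C8 carries the chlorine, C6 carries the aldehyde group, C9 carries the trifluoromethyl group, and C7 is the unsubstituted carbon next to the ring oxygen. The product is `O=C[C@H:6]1[C@:8]2(Cl)O[C@@H:7]([CH:5]=[CH:4]2)[C@@H:9]1C(F)(F)F`, with the oxygen bridging C8 and C7. At the saddle point the reacting atoms form a ring of six atoms; its shape is endo, with the aldehyde carbonyl group s-cis to the reacting C6-C9 double bond.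

How the data are built, for later: the saddle point and the minima on both sides were optimised at B3LYP-D3(BJ)/def2-SVP in the gas phase. Every other level named below is a single point on those same structures.

Questions I want answered. How high is the barrier at the level of the geometries? What does each other level give for this same saddle point? By how much, and in which direction, does each differ from the geometry's own level?

Convention before any energy: unless something else is named, an energy here is an electronic energy at B3LYP-D3(BJ)/def2-SVP in the gas phase, and a barrier is counted from the separated molecules.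

Barriers, taking the levels by name. For this saddle point, with the saddle point and the minima on both sides kept as optimised at B3LYP-D3(BJ)/def2-SVP, the barrier in electronic energy above the separated molecules in the gas phase comes to 8.9 kcal/mol at B3LYP-D3(BJ)/def2-SVP, 18.9 kcal/mol at B3LYP/def2-SVP, 8.9 kcal/mol at B3LYP-D3(BJ)/6-31G(d), 14.6 kcal/mol at ωB97M-V/def2-TZVP, 14.4 kcal/mol at ωB97X-D/6-311+G(d,p) and 17.2 kcal/mol at ωB97X-D/def2-TZVP.

Reaction energies, same order of levels. The calculation gives a -14.6 kcal/mol reaction energy in electronic energy between the separate, relaxed molecules of the two sides at B3LYP-D3(BJ)/def2-SVP in the gas phase. Next stands a -4.6 kcal/mol reaction energy in electronic energy between the separate, relaxed molecules of the two sides at B3LYP/def2-SVP//B3LYP-D3(BJ)/def2-SVP in the gas phase. With the other small basis set there is a -16.0 kcal/mol reaction energy in electronic energy between the separate, relaxed molecules of the two sides at B3LYP-D3(BJ)/6-31G(d)//B3LYP-D3(BJ)/def2-SVP in the gas phase. Then come a -19.0 kcal/mol reaction energy in electronic energy between the separate, relaxed molecules of the two sides at ωB97M-V/def2-TZVP//B3LYP-D3(BJ)/def2-SVP in the gas phase and a -18.3 kcal/mol reaction energy in electronic energy between the separate, relaxed molecules of the two sides at ωB97X-D/6-311+G(d,p)//B3LYP-D3(BJ)/def2-SVP in the gas phase. The remaining entry is a -14.5 kcal/mol reaction energy in electronic energy between the separate, relaxed molecules of the two sides at ωB97X-D/def2-TZVP//B3LYP-D3(BJ)/def2-SVP in the gas phase.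

Now the shifts of the barrier against the geometry's own level, again in that order. In electronic energy in the gas phase, the change from B3LYP-D3(BJ)/def2-SVP to B3LYP/def2-SVP//B3LYP-D3(BJ)/def2-SVP raises the barrier, counted from the separated molecules, by 10.0 kcal/mol. In electronic energy in the gas phase, the change from B3LYP-D3(BJ)/def2-SVP to B3LYP-D3(BJ)/6-31G(d)//B3LYP-D3(BJ)/def2-SVP moves the barrier, counted from the separated molecules, by 0.0 kcal/mol, which counts as about the same. In electronic energy in the gas phase, the change from B3LYP-D3(BJ)/def2-SVP to ωB97M-V/def2-TZVP//B3LYP-D3(BJ)/def2-SVP raises the barrier, counted from the separated molecules, by 5.7 kcal/mol. In electronic energy in the gas phase, the change from B3LYP-D3(BJ)/def2-SVP to ωB97X-D/6-311+G(d,p)//B3LYP-D3(BJ)/def2-SVP raises the barrier, counted from the separated molecules, by 5.5 kcal/mol. In electronic energy in the gas phase, the change from B3LYP-D3(BJ)/def2-SVP to ωB97X-D/def2-TZVP//B3LYP-D3(BJ)/def2-SVP raises the barrier, counted from the separated molecules, by 8.3 kcal/mol.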